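Look at the groups around the reacting atoms in this reaction: `C[C:5]1=[CH:3][C:9](=O)[C@@H:7]1c1ccco1>>C/[C:5]([CH:3]=[C:9]=O)=[CH:7]/c1ccco1`. The step drawn here, read from left to right, is an electrocyclic ring opening of a cyclobutenone to a vinylketene. What sits on the ring of the reactant? You count four ring atoms, all of them carbon. C5 carries a methyl group and is joined by the ring double bond to C3, which carries one hydrogen. C9 is the carbonyl carbon, bonded to C3 on one side and to C7 on the other. C7 links C9 to C5, and it carries one hydrogen and a furan ring, attached through the furan carbon beside the furan oxygen. So the methyl group and the furan ring stand on neighbouring ring atoms, and the carbonyl group stands between C3 and C7. None of the furan atoms carries a label, and you can leave that ring aside for this step.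

Which bonds change? Four of them, all among C3, C5, C7 and C9. C9-C7 breaks, and that is the one bond lost from the ring as drawn. C9-C3 rises to a double bond. C5-C7 rises to a double bond. C3-C5 drops to a single bond. And what is new in the product? The ring is gone, and you now have an open chain. C9 bears its oxygen and C3 through two double bonds, a ketene end. C3 bears its hydrogen and links that end to C5, which bears the methyl group. C7 bears its hydrogen and the furan ring on the new double bond to C5.

Geometries from B3LYP-D3(BJ)/def2-SVP; on them electronic energies in the gas phase, barriers from the minimum at the reactant end of the path. The barrier of this step: 25.6 kcal/mol at B3LYP-D3(BJ)/def2-SVP; 29.6 kcal/mol at ωB97M-V/def2-TZVP; the move, +4.0 kcal/mol. Among the 95 steps of its class computed alike the median move is +4.1 kcal/mol; between +2.9 kcal/mol and +5.1 kcal/mol lie eight of ten: this step lies inside that span. For a next step of this class computed alike: add the class's median to the barrier at B3LYP-D3(BJ)/def2-SVP and allow for 1.2 kcal/mol: in eight of ten or more of these steps the sum lay that near the barrier at ωB97M-V/def2-TZVP. For this step too the sum came within the allowance: 29.7 kcal/mol, 0.1 kcal/mol from its barrier at ωB97M-V/def2-TZVP; without the median added the miss is 4.0 kcal/mol; this step is itself among the 95 steps counted.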